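`COC[N:1]=[N+:5]=[N-:6].N#CC[CH:3]=[CH2:4]`

A methoxymethyl group sits on N1, the substituted end of the azide, and N6 at the far end carries nothing, with N5 between them. On the alkene, C3 bears a cyanomethyl group and C4 is a bare methylene end. The step as drawn is `COC[N:1]=[N+:5]=[N-:6].N#CC[CH:3]=[CH2:4]>>COC[N:1]1[N:5]=[N:6][CH2:4][C@H:3]1CC#N`.

The step drawn here, read from left to right, is a 1,3-dipolar cycloaddition of an azide to an alkene.

Partner A is `COC[N:1]=[N+:5]=[N-:6]`, which bears N1, N5 and N6, and partner B is `[CH2:4]=[CH:3]CC#N`, which bears C3 and C4.

Which bonds have to change? N1-C3 forms, and N6-C4 forms as well. N1-N5 drops to a single bond, and C3-C4 drops to a single bond. The drawn product holds a ring of five atoms. Throughout, by bond order is meant the Wiberg bond order in the IAO basis, by charge the IAO charge, at B3LYP-D3(BJ)/def2-SVP.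

What would one expect from these structures alone? The forecaster judged that the alkene would count as unactivated. The forecaster reasoned that a cyano group one carbon removed from the alkene would pull only mildly on it and lower the barrier a little. The forecaster mistook N6 for the better nucleophilic end of the azide, which is in fact the substituted N1, and thought that C4 would be the easier carbon to bond to. It expected N6-C4 to be shorter and further along at the transition state, and it expected N1-C3 at the substituted carbon to trail.

Now the saddle point itself: how long are the two forming bonds? The optimised structure has N1-C3 at 2.16 Å and N6-C4 at 2.13 Å at the transition state. The forecast of 2.32 Å for N1-C3 is 0.16 Å longer than the calculated value. Then the second distance: the forecast of 2.18 Å for N6-C4 is 0.05 Å longer than the calculated value and counts as a hit. For scale, the path ends with N1-C3 at 1.46 Å at the product end of the path and N6-C4 at 1.48 Å.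

How far has each bond come in electronic terms? The saddle point carries N1-C3 with a bond order of 0.32 at the transition state and N6-C4 with a bond order of 0.38. Inside the two partners, the same point has N1-N5 with a bond order of 1.41 and C3-C4 with a bond order of 1.56. The two forming bonds have made 35% of their change in bond order on average, and the structure has a synchronicity of 0.93 at the transition state. The blind forecast that N6-C4 would be further along than N1-C3 at the transition state has the numbers leaning in its favour: they put N6-C4 ahead, though not by enough on every measure for a firm call.

Where between reactant and product does this point lie? The transition state is early, and the path runs in one stage.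

Which partner gives up charge on the way there? Partner B has given up 0.04 e of charge at the transition state, and partner A has taken up 0.04 e of charge at the transition state. Among the frontier orbitals, the gap from the HOMO of partner A to the LUMO of partner B at B3LYP-D3(BJ)/def2-SVP, 7.2 eV, is larger than the gap from the HOMO of partner B to the LUMO of partner A at B3LYP-D3(BJ)/def2-SVP, 6.8 eV.

How high is the climb to this point? Here the level is ωB97M-V/def2-TZVP//B3LYP-D3(BJ)/def2-SVP in the gas phase, energies are told in electronic energy and a barrier is measured from the separated molecules, save where something else is named. The calculation puts the step at a barrier of 18.3 kcal/mol at ωB97M-V/def2-TZVP//B3LYP-D3(BJ)/def2-SVP in the gas phase, in electronic energy, above the separated molecules. The blind forecast of 22.0 kcal/mol for the barrier in electronic energy above the separated molecules at ωB97M-V/def2-TZVP//B3LYP-D3(BJ)/def2-SVP in the gas phase lies 3.7 kcal/mol over the calculated value.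

Where does the step end? It closes with a reaction energy of -32.7 kcal/mol at ωB97M-V/def2-TZVP//B3LYP-D3(BJ)/def2-SVP in the gas phase, in electronic energy, between the separate, relaxed molecules of the two sides.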